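`C[Si](C)(C)C[C:1](=O)[O:8]/[CH:7]=[N:4]/C>>C[Si](C)(C)C[C:1](=O)[N:4](C)[CH:7]=[O:8]`

`C/[N:4]=[CH:7]/[O:8][CH:1]=O>>C[N:4]([CH:7]=[O:8])[CH:1]=O`

One class holds both reactions shown: taken from left to right as drawn, either one is a Mumm rearrangement.

The single change between the two structures is the group on C1: the (trimethylsilyl)methyl member carries a (trimethylsilyl)methyl group there, and the hydrogen member carries a hydrogen atom. On the left-hand side of each reaction stands one open-chain molecule. Its carbonyl carbon C1 is joined through O8 to C7, and C7 is double-bonded to N4, which bears a methyl group. On the right-hand side stands again one molecule, in which N4 bears three carbon substituents: the methyl group, the carbonyl carbon C1 and the formyl carbon C7, whose carbonyl oxygen is O8. For both members the bond changes are the same. N4-C1 forms and O8-C1 breaks. C7-O8 rises to a double bond, and C7-N4 drops to a single bond. The varied group sits directly on an atom whose bonds change, on both sides of each reaction. In the (trimethylsilyl)methyl member a methylene carbon is the atom attached to C1, and the silicon with its three methyl groups stands one atom further off.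

Reactants and products keep their gas-phase structures, and the solvent model is applied to these in a single-point calculation; both reaction energies are defined alike: the difference between the reactant and the product, each at its lowest located minimum, with the left-hand side subtracted; lower means further towards the negative; at 1.0 kcal/mol or less apart, two reaction energies are too close to call; the reaction energies compared are electronic ones, from the single level B3LYP-D3(BJ)/def2-SVP.

The (trimethylsilyl)methyl member's reaction energy in the gas phase amounts to -20.5 kcal/mol, the hydrogen member's to -23.0 kcal/mol: the hydrogen member is lower in reaction energy by 2.5 kcal/mol.

In a conductor-like polarizable continuum model of toluene the reaction energy of the (trimethylsilyl)methyl member is -20.8 kcal/mol and that of the hydrogen member -24.0 kcal/mol: the hydrogen member is lower in reaction energy by 3.2 kcal/mol.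

Subtracting the (trimethylsilyl)methyl member's reaction energy from the hydrogen member's gives the energy of a formal exchange: the hydrogen member's reaction forwards, the (trimethylsilyl)methyl member's backwards.

From the gas phase to the conductor-like model of toluene, -0.3 kcal/mol is the shift of the (trimethylsilyl)methyl member's reaction energy and -1.0 kcal/mol that of the hydrogen member's; the difference reads -2.5 kcal/mol in the gas phase and -3.2 kcal/mol in the conductor-like model of toluene and so changes by 0.7 kcal/mol.

Within the class (141 counted pairs from 117 reactions), signs aside, the median is 0.5 kcal/mol for a reaction energy's shift and 0.3 kcal/mol for a difference's change, and 0.6 kcal/mol bounds the change in eight pairs out of ten; ranking is possible in the gas phase for 100 pairs: in the conductor-like model of toluene the ranking comes out the same in 97, opposite in none, too close to call in 3; this pair was itself counted for the class.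

For one more pair from the class, take the difference in the conductor-like model of toluene to be its value in the gas phase: within 0.6 kcal/mol of that value eight times out of ten; in 97 of the 100 ranked pairs the lower member stays the same; a difference changes by 0.3 kcal/mol in the median, a reaction energy on its own shifts by 0.5 kcal/mol: more, though not twice as much; the 0.6 kcal/mol reflects how the differences scatter, not how accurate the continuum model is.

Carried over unchanged, this pair's difference would be off by 0.7 kcal/mol, outside the 0.6 kcal/mol allowed; in the gas phase as in the conductor-like model of toluene, the lower reaction energy belongs to the hydrogen member.

How often such an estimate holds was counted on some computed cases of the class; for further cases it may hold less often.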